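Here is the reaction, and begin with what sits on each reacting atom: `Clc1ccc([C:1]#[N+:5][S-:6])cc1.C[C:9]#[C:3]CO>>C[c:9]1[s:6][n:5][c:1](-c2ccc(Cl)cc2)[c:3]1CO`. What do you find on C1? A benzene ring carrying a chlorine para to the point of attachment. C1 is joined by a triple bond to N5, and N5 by a single bond to S6, with a formal plus charge on N5 and a formal minus charge on S6. You have a chain of three atoms, then, with the aryl group at its carbon end and the sulfur at the other. Now turn to the other partner, `C[C:9]#[C:3]CO`. Its triple bond joins C9 and C3. What hangs on those two carbons? C9 carries a methyl group, and C3 carries a hydroxymethyl group, a methylene with a hydroxyl on it. Neither carbon has a hydrogen of its own. The two ends of this triple bond bear different groups, and the chain can meet it in two ways. The product as drawn shows which one. Read around the ring of `C[c:9]1[s:6][n:5][c:1](-c2ccc(Cl)cc2)[c:3]1CO`: S6, N5, C1, C3, C9, and back to S6. That is a ring of five atoms. Which bonds are new? C1-C3 forms and S6-C9 forms, so two bonds form, and both belong to this one step. Nothing leaves: every heavy atom of the two partners stands in the product. What becomes of the groups? The methyl group stays on C9, now a neighbour of S6; the hydroxymethyl group stays on C3, now a neighbour of C1; and C1 keeps its chlorophenyl ring. And the two triple bonds? C1-N5 and C3-C9 each end as a bond of the new ring.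

Energies are electronic, at B3LYP-D3(BJ)/def2-SVP; the barrier is counted from the complex of the two partners; each number in a solvent rests on single points at the gas-phase geometries and is set against the gas phase; 0.5 kcal/mol or less counts as about the same. The calculation finds a barrier of 16.6 kcal/mol in the gas phase. In the conductor-like model acetonitrile raises the barrier by 0.9 kcal/mol and toluene raises it by 0.5 kcal/mol: the second counts as about the same as in the gas phase. In SMD acetonitrile raises the barrier by 1.3 kcal/mol and toluene raises it by 1.0 kcal/mol. Which of the two continuum models is used, the conductor-like one or SMD, moves the barrier by no more than 0.5 kcal/mol for either solvent. In the product as drawn, the ring holds one sulfur, one nitrogen and three carbons. The charges are IAO charges. The labelled atoms, as drawn, are C1, N5 and S6 in the chlorophenyl partner and C3 and C9 in the alcohol partner; at them C1-C3 and S6-C9 form, and C1-N5 and C3-C9 go from triple bonds to bonds of the product's ring. Signs aside, the labelled atoms bear about as much charge at the transition state as at the reactant end of the path. In every 100 steps computed alike whose labelled atoms bear about as much charge, signs aside, at the transition state, acetonitrile in the conductor-like model lowers the barrier in 46, raises it in 18 and leaves it about the same in 36: this step belongs to the 18 with the higher barrier; in SMD acetonitrile raises this step's barrier.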